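`C/[CH:9]=[CH:3]/[C:7](N)=[CH2:2]`

Which bonds have to be made and broken among C9, C2, C7 and C3? Take the reaction as drawn: `C/[CH:9]=[CH:3]/[C:7](N)=[CH2:2]>>C[CH:9]1[CH2:2][C:7](N)=[CH:3]1`. Sorted by what happens to the bonds, this step stands with steps that start from one molecule, from a public data set, recomputed alike, in which likewise a carbon-carbon bond forms, a carbon-carbon single bond becomes a double bond and two carbon-carbon double bonds become single bonds. The class takes in which changing bonds share an atom and leaves out all else in a structure; in size the members go up to 10 non-hydrogen atoms.

What do you start with? An open chain of five carbons with an amino group on it, the diene `[CH2:2]=[C:7](N)/[CH:3]=[CH:9]/C`. Its two double bonds are C3-C9 and C7-C2, and the single bond C7-C3 joins them. C9 carries the methyl group and one hydrogen, C3 carries one hydrogen, C7 carries the amino group, and C2 is a methylene end. What has to happen? The two ends of the diene, C9 and C2, have to meet: C9-C2 forms, and it is the one bond made. Does any bond break outright? None does. C7-C2 drops to a single bond, C3-C9 drops to a single bond, and C7-C3 rises to a double bond. And what do you end with? The cyclobutene `C[CH:9]1[CH:3]=[C:7](N)[CH2:2]1`, whose new feature is the four-membered ring closed by C9-C2, with the amino group on C7 at the ring's one double bond, C7-C3, and the methyl group on the saturated carbon C9.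

Both barriers are electronic energies in the gas phase, counted from the minimum at the reactant end of the path, on geometries from B3LYP-D3(BJ)/def2-SVP. This step's barrier reads 41.2 kcal/mol at B3LYP-D3(BJ)/def2-SVP and 42.0 kcal/mol at ωB97M-V/def2-TZVP, a move by +0.8 kcal/mol. For that change the class's median is +1.2 kcal/mol over 388 steps computed alike; eight of ten lie between -0.1 kcal/mol and +2.5 kcal/mol; this step lies inside that span. The class moves by +1.2 kcal/mol in the median, by less than its allowance; on a single step the median may help or not; for a next step of this class computed alike, add the class's median to its barrier at B3LYP-D3(BJ)/def2-SVP and allow 1.3 kcal/mol either way for the barrier at ωB97M-V/def2-TZVP: the sum lay that near in eight of ten or more of the steps counted. If nothing is added, this step's barrier at B3LYP-D3(BJ)/def2-SVP is 0.8 kcal/mol off the one at ωB97M-V/def2-TZVP; the sum with the median, 42.4 kcal/mol, is 0.4 kcal/mol off, within the allowance. This step is one of the 388 steps counted.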